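Bonds to make and break, straight off the drawing: `C[N+:9]([C-:1](c1ccccc1F)[CH:5]=[CH2:8])=[CH2:4]>>C[N:9]1[C:1](c2ccccc2F)=[CH:5][CH2:8][CH2:4]1`. The step drawn here, read from left to right, is a 1,5-electrocyclisation of a C-vinyl azomethine ylide. C4-C8 is the new bond, joining the two methylene ends of the left-hand molecule, and no pair of bonded atoms comes apart completely. N9-C4 drops to a single bond. C5-C8 drops to a single bond as well. C1-C5 rises to a double bond.

Now the two molecules, for when I come back to this. The left side is one open-chain molecule, neutral overall, with a formal plus on N9 and a formal minus on C1. In it, N9 is double-bonded to C4, and C5-C8 is the double bond of the vinyl group on C1. C4 and C8 each carry two hydrogens and no other substituent, and C5 carries one hydrogen. The other group on C1 is a phenyl ring with a fluorine ortho to the point of attachment. N9 bears a methyl group.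

The right side is also one molecule, and it has no formal charges. It contains a five-membered ring made of one nitrogen and four carbons. The formal plus on N9 and the formal minus on C1 are both gone in the product.

Both reaction energies are taken between the reactant and the product, each at its lowest located minimum, the reactant side's energy being taken off the product side's; the geometries, the harmonic frequencies and the energies all come from one level, B3LYP-D3(BJ)/def2-SVP in the gas phase; in this class one molecule becomes another. The correction of this step is +2.1 kcal/mol: its reaction energy is -36.6 kcal/mol in electronic energy and -34.5 kcal/mol with zero-point energy. The correction is a change in zero-point energy, the energy that every vibration keeps even at absolute zero: as many molecules leave as entered, and what changes is how stiff the vibrations are. Over all 14,077 computed steps in which one molecule becomes another, whatever their class, none larger than 26 non-hydrogen atoms, the correction has a median of 0.0 kcal/mol, and four in five lie between -0.9 kcal/mol and +1.8 kcal/mol; for a step whose class is not counted, that gives: the electronic reaction energy as it stands, margin 1.8 kcal/mol. Counting this class alone, 124 steps give a median correction of +2.1 kcal/mol, four in five between +1.8 kcal/mol and +2.5 kcal/mol; this step lies inside that range. To estimate the reaction energy with zero-point energy of a further step of this class, add 2.1 kcal/mol to its electronic reaction energy and allow 0.4 kcal/mol (how far that range reaches from its median); a margin here is on the correction alone, not on the reaction energy's own accuracy. This step by the coarser rule: -36.6 kcal/mol unchanged, against -34.5 kcal/mol from the calculation, a gap of 2.1 kcal/mol, outside that rule's margin of 1.8 kcal/mol. With the class's median, -36.6 kcal/mol plus 2.1 kcal/mol, the estimate for this step, -34.5 kcal/mol, meets the computed value to the tenth; the nearer estimate is the class's.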